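`c1ccc([N-:9][N+:8]#[CH:3])cc1.FC(F)(F)OC[C:2]#[CH:4]>>FC(F)(F)OC[c:2]1[n:9](-c2ccccc2)[n:8][cH:3][cH:4]1`

`c1ccc([N-:9][N+:8]#[CH:3])cc1.FC(F)(F)C[C:2]#[CH:4]>>FC(F)(F)C[c:2]1[n:9](-c2ccccc2)[n:8][cH:3][cH:4]1`

Taken from left to right as drawn, the one reaction is a 1,3-dipolar cycloaddition of a nitrile imine to an alkyne and so is the other.

The trifluoromethoxy member and the trifluoromethyl member start from the same nitrile imine, `[CH:3]#[N+:8][N-:9]c1ccccc1`: a phenyl ring stands on N9, N9 is bonded to N8, and N8 is joined to C3 by a triple bond, with a formal negative charge on N9, a formal positive charge on N8 and a hydrogen on C3. The second molecule on each left-hand side is a terminal alkyne whose triple bond joins C2 to C4; C4 carries a hydrogen and C2 a methylene carbon. This alkyne is `[CH:4]#[C:2]COC(F)(F)F` in the trifluoromethoxy member and `[CH:4]#[C:2]CC(F)(F)F` in the trifluoromethyl member. Each right-hand side is one uncharged molecule, `FC(F)(F)OC[c:2]1[cH:4][cH:3][n:8][n:9]1-c1ccccc1` in the trifluoromethoxy member and `FC(F)(F)C[c:2]1[cH:4][cH:3][n:8][n:9]1-c1ccccc1` in the trifluoromethyl member, with a five-membered ring of C2, N9, N8, C3 and C4. Two bonds are new there: C3-C4 and N9-C2. The pairs C3-N8 and C4-C2 stay bonded, but each triple bond is gone. The one changed group stands on the methylene carbon: the trifluoromethoxy group, bound through its oxygen, in the trifluoromethoxy member, and the trifluoromethyl group, bound through its carbon, in the trifluoromethyl member. On both sides that methylene carbon lies between the group and C2, so the group sits further off, one atom removed from C2.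

At neither level is a structure relaxed again: reactants and products stand as optimised at B3LYP-D3(BJ)/def2-SVP; lower means further towards the negative; at 1.0 kcal/mol or less apart, two reaction energies are too close to call; both reaction energies are defined alike: the difference between the separate, relaxed molecules of the two sides, with the left-hand side subtracted; neither the kind of energy nor the medium changes: each number is an electronic reaction energy in the gas phase.

The trifluoromethoxy member's reaction energy at B3LYP-D3(BJ)/def2-SVP amounts to -111.0 kcal/mol, the trifluoromethyl member's to -109.5 kcal/mol: a difference of 1.5 kcal/mol, and the trifluoromethoxy member lies lower.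

For the reaction energy at ωB97M-V/def2-TZVP the calculation returns -113.2 kcal/mol for the trifluoromethoxy member and -110.9 kcal/mol for the trifluoromethyl member; the difference comes to 2.3 kcal/mol, and the lower value belongs to the trifluoromethoxy member.

Subtracting the trifluoromethoxy member's reaction energy from the trifluoromethyl member's gives the energy of a formal exchange: the trifluoromethyl member's reaction forwards, the trifluoromethoxy member's backwards.

The shifts from B3LYP-D3(BJ)/def2-SVP to ωB97M-V/def2-TZVP are -2.2 kcal/mol (the trifluoromethoxy member) and -1.4 kcal/mol (the trifluoromethyl member): the difference goes from +1.5 kcal/mol to +2.3 kcal/mol, a change of 0.8 kcal/mol.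

For 114 pairs from 136 reactions of the class, a pair's difference changes by a median of 0.4 kcal/mol, against 2.5 kcal/mol for a reaction energy alone, both as sizes; in eight pairs out of ten the change is 1.1 kcal/mol or less; of 87 pairs with a lower member at B3LYP-D3(BJ)/def2-SVP, that member is still the lower at ωB97M-V/def2-TZVP in 83, the other one in none, and the call is too close in 4; this pair is part of that count.

Looking ahead to the next pair of this class, the difference at B3LYP-D3(BJ)/def2-SVP is kept as the estimate at ωB97M-V/def2-TZVP, with 1.1 kcal/mol either way covering eight cases out of ten; the ranking is kept in 83 of 87 ranked pairs; for a single reaction energy the median shift is 2.5 kcal/mol, two times the difference's 0.4 kcal/mol or more; what is measured is the change of level, not the error of either level.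

This pair's own difference changes by 0.8 kcal/mol between the two settings, within the rule's 1.1 kcal/mol; the ranking is the same both times: the trifluoromethoxy member lies lower at B3LYP-D3(BJ)/def2-SVP and at ωB97M-V/def2-TZVP.

How often such an estimate holds was counted on some computed cases of the class; for further cases it may hold less often.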